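How high is the barrier of the step `o1[cH:8][cH:7][cH:1][cH:5]1.NC(=O)[CH:4]=[CH2:2]>>NC(=O)[C@@H:4]1[C@H:5]2O[C@H:8]([CH:7]=[CH:1]2)[CH2:2]1`, and how much does that number differ from level to level with the optimised structures kept?

Two new bonds have to be made, C8-C2 and C5-C4. C8 and C5 are the two ring carbons bonded to the oxygen of `[cH:1]1[cH:7][cH:8]o[cH:5]1`. C2 is the methylene end of `[CH2:2]=[CH:4]C(N)=O`, and C4 is the carbon that bears the carbamoyl group. C2-C4 drops to a single bond. In the five-membered ring, C8-C7 drops to a single bond, C1-C5 drops to a single bond, and C7-C1 rises to a double bond. The product `NC(=O)[C@H:4]1[CH2:2][C@H:8]2[CH:7]=[CH:1][C@@H:5]1O2` carries a six-membered carbon ring, and its oxygen bridges C5 and C8. As drawn, from left to right, this step is a Diels-Alder reaction. The saddle point is endo, and there the reacting atoms form a ring of six atoms. It was optimised at B3LYP-D3(BJ)/def2-SVP, as were the minima on both sides; every other level is a single point on those geometries.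

Two questions are open. What does going from the geometry's own level to each other level do to the barrier? How high is the barrier at each of them? Unless something else is named, an energy here is an electronic energy at B3LYP-D3(BJ)/def2-SVP in the gas phase and a barrier is counted from the separated molecules.

Take one functional after another. For the first, set against B3LYP-D3(BJ)/def2-SVP, B3LYP/6-31G(d)//B3LYP-D3(BJ)/def2-SVP raises the barrier, counted from the separated molecules, by 6.9 kcal/mol; both barriers are in electronic energy in the gas phase. Next comes the same functional with its dispersion term: set against B3LYP-D3(BJ)/def2-SVP, B3LYP-D3(BJ)/6-31G(d)//B3LYP-D3(BJ)/def2-SVP lowers the barrier, counted from the separated molecules, by 1.1 kcal/mol; both barriers are in electronic energy in the gas phase. Then the functional changes: set against B3LYP-D3(BJ)/def2-SVP, M06-2X/6-311+G(d,p)//B3LYP-D3(BJ)/def2-SVP moves the barrier, counted from the separated molecules, by 1.0 kcal/mol: the two values count as about the same; both barriers are in electronic energy in the gas phase. On a second basis set of that functional, set against B3LYP-D3(BJ)/def2-SVP, M06-2X/6-31G(d)//B3LYP-D3(BJ)/def2-SVP moves the barrier, counted from the separated molecules, by 0.4 kcal/mol: the two values count as about the same; both barriers are in electronic energy in the gas phase. A last functional stands on the geometry's own basis set: set against B3LYP-D3(BJ)/def2-SVP, ωB97X-D/def2-SVP//B3LYP-D3(BJ)/def2-SVP raises the barrier, counted from the separated molecules, by 2.0 kcal/mol; both barriers are in electronic energy in the gas phase.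

And the barriers themselves? Level after level on the same structures (the saddle point and the minima on both sides, from B3LYP-D3(BJ)/def2-SVP), the barrier in electronic energy above the separated molecules in the gas phase reads 15.0 kcal/mol at B3LYP-D3(BJ)/def2-SVP, 21.9 kcal/mol at B3LYP/6-31G(d), 13.9 kcal/mol at B3LYP-D3(BJ)/6-31G(d), 16.0 kcal/mol at M06-2X/6-311+G(d,p), 14.6 kcal/mol at M06-2X/6-31G(d) and 17.0 kcal/mol at ωB97X-D/def2-SVP.

What separates the two sides of the step? The starting point is a reaction energy that comes to -9.5 kcal/mol in electronic energy between the separate, relaxed molecules of the two sides at B3LYP-D3(BJ)/def2-SVP in the gas phase. Beside it stands a reaction energy that comes to -4.1 kcal/mol in electronic energy between the separate, relaxed molecules of the two sides at B3LYP/6-31G(d)//B3LYP-D3(BJ)/def2-SVP in the gas phase. The next entry is a reaction energy that comes to -11.7 kcal/mol in electronic energy between the separate, relaxed molecules of the two sides at B3LYP-D3(BJ)/6-31G(d)//B3LYP-D3(BJ)/def2-SVP in the gas phase. Then comes a reaction energy that comes to -12.7 kcal/mol in electronic energy between the separate, relaxed molecules of the two sides at M06-2X/6-311+G(d,p)//B3LYP-D3(BJ)/def2-SVP in the gas phase. After that the calculation has a reaction energy that comes to -15.8 kcal/mol in electronic energy between the separate, relaxed molecules of the two sides at M06-2X/6-31G(d)//B3LYP-D3(BJ)/def2-SVP in the gas phase. The sequence closes with a reaction energy that comes to -15.2 kcal/mol in electronic energy between the separate, relaxed molecules of the two sides at ωB97X-D/def2-SVP//B3LYP-D3(BJ)/def2-SVP in the gas phase.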